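How high is the barrier for this step? Here is the drawing, from start to end: `[Pd+:1]([c:3]1scc(c1)C[S@@+]([O-])C(c1ccccc1)c1ccccc1)(<-[OH:4][B-:6](O)([c:5]1cccs1)O)<-[P:2](c1ccccc1)(c1ccccc1)c1ccccc1>>[Pd:1]([c:5]1sccc1)([c:3]1scc(C[S@@+]([O-])C(c2ccccc2)c2ccccc2)c1)(<-[OH:4][B:6](O)O)<-[P:2](c1ccccc1)(c1ccccc1)c1ccccc1`. A neural network potential named OrbMol v2 supplied both energies and geometries. Now I read the start form atom by atom. Pd1 holds a thiophene ring through C3, and that ring carries a methylene arm leading to a sulfoxide sulfur, which in turn bears a diphenylmethyl group. The phosphine is triphenylphosphine, bound through P2. The last group on Pd1 is O4, a hydroxyl oxygen of the boronate, and its arrow says O4 gives both electrons to the metal. B6 carries O4, further hydroxyl groups and another thiophene ring through C5. In the end form Pd1 holds both thiophene rings, the phosphine and O4, while B6 keeps O4 and its hydroxyl groups. The ring at C5 is the group that moves, and the ring at C3 stays on Pd1 throughout. The step is a transmetalation from boron to palladium. Pd1-C5 forms and C5-B6 breaks. This is one step of the cycle, from a complex treated as formed. The drawing still leaves some things open, and I want them answered in order. Where does C5 really sit before anything happens? The drawing leaves it out, but C5 bridges B6 and Pd1 from the start. What stands across from what on the metal at the saddle point? At the top C5 stands opposite P2, and O4 opposite C3. How far along are the two bonds at C5 by then? Pd1-C5 passes from 2.33 Å through 2.13 Å at the top to 2.05 Å. C5-B6 passes from 1.65 Å at the outset to 2.00 Å at the top. Does the metal keep its grip on O4 and C3 on the way up? Pd1-O4 passes from 2.13 Å at the outset to 2.15 Å at the top. Pd1-C3 passes from 1.97 Å at the outset to 1.98 Å at the top and to 1.97 Å at the finish. What happens to the phosphine along the path? At the outset Pd1-P2 is 2.26 Å, at the top 2.31 Å, at the finish 2.34 Å. And what does boron do once its carbon leaves? At the outset the sum of the three oxygen-boron-oxygen angles at B6 is 331°, at the top 343°, at the finish 360°. B6-O4 is 1.54 Å at the outset, 1.48 Å at the top and 1.40 Å at the finish. The potential mimics ωB97M-V with def2-TZVPD. Now for the energies of the step. Numbers mean gas-phase electronic energy, measured from the starting form, except where stated. The step takes a climb of 8.6 kcal/mol in electronic energy to the saddle point, and the same saddle point gives a barrier of 8.2 kcal/mol in free energy at 298 K, Grimme's treatment of low modes. A single starting conformer stands behind the barrier. And where does the step end up? Counted from the start, the final form is 10.9 kcal/mol lower in electronic energy. In free energy at 298 K the end lies at -10.8 kcal/mol against the start. That leaves a return barrier of 19.5 kcal/mol in electronic energy.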